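One bond has to break in `O=C[C:8]1=[CH:3][C:1](=O)[CH2:2]1>>O=C[C:8]([CH:3]=[C:1]=O)=[CH2:2]`, and that bond is C1-C2, the ring bond between the carbonyl carbon C1 and the methylene carbon C2. No two atoms that were apart become bonded. The remaining changes are in the bonding pattern as drawn: C1-C3 rises to a double bond, C8-C2 rises to a double bond, and C3-C8 drops to a single bond. The step drawn here, read from left to right, is an electrocyclic ring opening of a cyclobutenone to a vinylketene.

The reactant is a four-membered ring. C8 bears a formyl group, and C1 carries the ring's carbonyl oxygen. Three questions arise from this drawing. How long is C1-C2 at the saddle point, and how much of its bond order remains there? Do the other ring bonds move with it? Does charge shift between C1 and C2 as they part?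

Here, charges are IAO charges and bond orders are Wiberg bond orders in the IAO basis, at B3LYP-D3(BJ)/def2-SVP. The optimised structures have C1-C2 at 1.57 Å at the reactant end of the path and C1-C2 at 2.08 Å at the transition state. The breaking bond appears as C1-C2 with a bond order of 0.46, and C1-C2 has covered 53% of the way to its product bond order. The other ring bonds appear in the calculation as C1-C3 with a bond order of 1.30, C8-C2 with a bond order of 1.29 and C3-C8 with a bond order of 1.42.

For the charges, each atom is read at both points of the path. The carbonyl end of the breaking bond has a charge of 0.38 e on C1 at the reactant end of the path and a charge of 0.40 e on C1 at the transition state. The methylene end has a charge of -0.31 e on C2 at the reactant end of the path and a charge of -0.37 e on C2 at the transition state.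

Where on the way to the product does this structure lie? The transition state is central, and the path runs in one stage.

How high is this point, and how does the height depend on the method? Unless something else is named, barriers are counted from the reactant at its lowest located minimum and given in electronic energy, in the gas phase, at ωB97M-V/def2-TZVP//B3LYP-D3(BJ)/def2-SVP. For the comparison of methods, one set of structures, the saddle point and the minima on both sides as optimised at B3LYP-D3(BJ)/def2-SVP, gives a barrier in electronic energy above the reactant at its lowest located minimum in the gas phase of 25.4 kcal/mol at B3LYP-D3(BJ)/def2-SVP, 25.9 kcal/mol at B3LYP-D3(BJ)/6-31G(d), 29.0 kcal/mol at M06-2X/6-31G(d), 27.1 kcal/mol at PBE0-D3(BJ)/def2-TZVP and 28.3 kcal/mol at ωB97M-V/def2-TZVP.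

Does a continuum medium move this height? At B3LYP-D3(BJ)/def2-SVP, in electronic energy, the SMD (solvation model based on density) continuum model of acetonitrile in place of the gas phase raises the barrier, counted from the reactant at its lowest located minimum, by 2.6 kcal/mol. Next, at B3LYP-D3(BJ)/def2-SVP, in electronic energy, the SMD (solvation model based on density) continuum model of toluene in place of the gas phase raises the barrier, counted from the reactant at its lowest located minimum, by 1.9 kcal/mol.

Where does the step end? The calculation arrives at a reaction energy that comes to -9.1 kcal/mol between the reactant and the product, each at its lowest located minimum, in electronic energy at ωB97M-V/def2-TZVP//B3LYP-D3(BJ)/def2-SVP in the gas phase.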